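`C[Si](C)(C)C[c:2]1[n:7][s:5][c:4](=O)[o:8]1>>C[Si](C)(C)C[C:2]#[N+:7][S-:5].O=[C:4]=[O:8]`

`O=[c:4]1[o:8][c:2](-c2ccc(Cl)cc2)[n:7][s:5]1>>O=[C:4]=[O:8].Clc1ccc([C:2]#[N+:7][S-:5])cc1`

Each of the two reactions drawn here, read from left to right, is a loss of carbon dioxide from a 1,3,4-oxathiazol-2-one to a nitrile sulfide.

The (trimethylsilyl)methyl member and the 4-chlorophenyl member start from the same five-membered heterocycle, which holds one sulfur, one nitrogen, one oxygen and two carbons, with a carbonyl oxygen outside the ring. Going round the ring, C2 is bonded to N7, N7 to S5, S5 to C4, C4 to O8, and O8 back to C2. C4 carries the carbonyl oxygen. In both reactions two bonds break, C2-O8 and S5-C4, and the ring opens into two fragments. C4-O8 rises to a double bond, and C4 departs with O8 and the carbonyl oxygen as carbon dioxide. C2, N7 and S5 stay joined as the nitrile sulfide, drawn with a triple bond in C2-N7, a positive charge on N7 and a negative charge on S5. The one group that is changed stands directly on C2, an atom that loses a bond, and it stays there in the nitrile sulfide. In the (trimethylsilyl)methyl member, a methylene carbon links C2 to a silicon bearing three methyl groups. In the 4-chlorophenyl member, C2 is bonded to a benzene ring whose chlorine stands on the ring carbon opposite that attachment.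

A barrier means, for both members, the height above the reactant at its lowest located minimum; the geometries come from B3LYP-D3(BJ)/def2-SVP for both levels; all barriers here are electronic energies in the gas phase; at 1.0 kcal/mol or less a gap counts as too close to call. The (trimethylsilyl)methyl member's barrier stands at 30.8 kcal/mol and the 4-chlorophenyl member's at 34.2 kcal/mol at B3LYP-D3(BJ)/def2-SVP: the two lie 3.4 kcal/mol apart, and the (trimethylsilyl)methyl member has the lower barrier. The barriers at ωB97M-V/def2-TZVP are 36.7 kcal/mol for the (trimethylsilyl)methyl member and 42.0 kcal/mol for the 4-chlorophenyl member: the (trimethylsilyl)methyl member has the lower one, by 5.3 kcal/mol. Set against B3LYP-D3(BJ)/def2-SVP, ωB97M-V/def2-TZVP moves the (trimethylsilyl)methyl member's barrier by +5.9 kcal/mol and the 4-chlorophenyl member's by +7.8 kcal/mol; taken as the 4-chlorophenyl member's barrier less the (trimethylsilyl)methyl member's, the gap is +3.4 kcal/mol at B3LYP-D3(BJ)/def2-SVP and +5.3 kcal/mol at ωB97M-V/def2-TZVP, a move of 1.9 kcal/mol. For the 189 pairs counted in this class, which 157 reactions make up, 7.5 kcal/mol is the median size of a barrier's move and 0.4 kcal/mol that of a gap's; eight of ten gaps move by 1.0 kcal/mol or less; 73 of the pairs have a gap that is called at B3LYP-D3(BJ)/def2-SVP: at ωB97M-V/def2-TZVP the order is kept in 71 of these, turned round in none and too close to call in 2; the count holds this pair too. With a further pair of the class in view, take the gap at B3LYP-D3(BJ)/def2-SVP as the estimate of the gap at ωB97M-V/def2-TZVP, usually to within 1.0 kcal/mol; against a gap's 0.4 kcal/mol, a barrier's own median move is 7.5 kcal/mol: twice as much or more; how true either level is lies outside these numbers. This pair's gap moves by 1.9 kcal/mol, beyond the 1.0 kcal/mol that eight of ten keep; the (trimethylsilyl)methyl member has the lower barrier at B3LYP-D3(BJ)/def2-SVP and at ωB97M-V/def2-TZVP alike: the order holds.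

How often such an estimate holds was counted on some computed cases of the class; for further cases it may hold less often.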